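`O[C@@H:11]([C:4]#[N:5])[CH2:6][CH3:13]>>[CH2:13]=[CH2:6].O[CH:11]=[C:4]=[NH:5]` is the first reaction and `O=[C:14](O[NH:12][C:8](=O)O)[NH2:9]>>O=[C:8](O)[NH2:9].O=[C:14]1O[NH:12]1` is the second reaction; each is drawn with one molecule on the left of the arrow and two on the right.

The first reaction starts from `O[C@@H:11]([C:4]#[N:5])[CH2:6][CH3:13]`, a four-carbon nitrile with a hydroxy group. The stereocentre C11 carries four different partners: the hydroxy oxygen, a hydrogen, the cyano carbon C4 and the methylene carbon C6. C4 is joined to N5 by the triple bond of the cyano group. C6 continues to the methyl carbon C13, and H13 is one of the three hydrogens on C13. Counted off the drawing, the molecule has seven bonds to hydrogen: three at the methyl group, two at the methylene group, one at C11 and one at the hydroxy oxygen. H13 and N5 stand at the two ends of the chain H13, C13, C6, C11, C4, N5. N5-H13 forms and C13-H13 breaks; the hydrogen passes from the methyl carbon to the nitrogen of the cyano group. C6-C11 breaks, and the two-carbon end leaves the carbon that bears the hydroxy group. C13-C6 rises to a double bond, and C11-C4 rises to a double bond. The triple bond between C4 and N5 is drawn as a double bond on the right. One bond forms and two break, and the atoms N5, H13, C13, C6, C11 and C4 make up a ring of six atoms at the transition state. The fragments are ethene, `[CH2:13]=[CH2:6]`, and `O[CH:11]=[C:4]=[NH:5]`, in which C11, C4 and N5 are linked by two cumulated double bonds. N5 now bears the former H13, and C11 keeps its hydroxy group and its hydrogen. The stereocentre of the starting molecule is gone: C11 has three partners on the right.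

The level is ωB97M-V/def2-TZVP on geometries from B3LYP-D3(BJ)/def2-SVP in the gas phase throughout; each barrier is counted from the minimum at the reactant end of the path. Temperature 298.15 K; zero-point and thermal terms from a frequency calculation at B3LYP-D3(BJ)/def2-SVP. The first reaction's barrier in kcal/mol: electronic energy 73.8; with zero-point energy 69.2; enthalpy 68.9; free energy (harmonic, 1 atm) 69.6; free energy (low modes after Grimme, 1 M) 69.5.

The second reaction starts from `O=[C:14](O[NH:12][C:8](=O)O)[NH2:9]`, a chain in which carbon is bonded to nitrogen and oxygen alone. At one end stands a carbamate group: the carbonyl carbon C14 bears the amino nitrogen N9 and a singly bonded oxygen. That oxygen is joined to N12, which carries one hydrogen and the carbon C8 of a carboxylic acid group. C8 has a carbonyl oxygen and a hydroxy group of its own. The drawing holds four bonds to hydrogen: two at N9, one at N12 and one at the hydroxy oxygen of the acid group. C14-N9 breaks and C8-N9 forms; the amino group moves from one carbonyl carbon to the other. N12-C8 breaks and N12-C14 forms; N12 changes carbons in the reverse sense. Two bonds form and two break, each of them between a carbon and a nitrogen, and every hydrogen stays on the atom that bears it at the start. The atoms N12, C14, N9 and C8 make up a ring of four atoms at the transition state. One product is carbamic acid, `O=[C:8](O)[NH2:9]`, in which C8 keeps its carbonyl oxygen and its hydroxy group and bears N9. The other is `O=[C:14]1O[NH:12]1`, a three-membered ring of C14, the linking oxygen and N12. C14 keeps its carbonyl oxygen outside that ring, and N12 keeps its hydrogen.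

For the second reaction, in kcal/mol: 75.7 in electronic energy, 73.9 with zero-point energy, 73.2 as an enthalpy, 75.3 as a free energy (harmonic, 1 atm), 74.9 as a free energy (low modes after Grimme, 1 M). Moving the standard state from 1 atm to 1 M leaves both free-energy barriers as they are: in each reaction one species goes in and one saddle point comes out. The low modes' treatment after Grimme moves the first reaction's barrier by about 0.0 and the second's by about -0.5 kcal/mol in the last step, apart from the standard state.

Read off the drawings, the two reactions share several features. Each splits a single chain molecule into two fragments, each passes through a ring of reacting atoms, and each leaves a hydroxy group untouched. They part in much else. The first reaction cuts a carbon-carbon bond and a carbon-hydrogen bond, and it ends in two open-chain molecules with new double bonds. The second reaction changes carbon-nitrogen bonds alone, keeps both carbonyl groups, and ends in one open-chain molecule and one ring. Set side by side, in the first reaction a hydrogen is among the atoms whose bonds form or break, in the second reaction none is; both start from one molecule and end as more than one. For the hydrogen shift that sets ethene free and the four-atom exchange, the second reaction's barrier is the higher in both: by 1.9 kcal/mol in electronic energy and by 5.4 kcal/mol in free energy (low modes after Grimme, 1 M), a gap wider by 3.5 kcal/mol. In the fragmentation of the hydroxy nitrile and in the exchange at the carbamate, zero-point energy shifts the first reaction's barrier by -4.6 and the second reaction's by -1.8 kcal/mol; 2.8 kcal/mol lies between the two steps, and the lower one is the first reaction's. Where the bonds to hydrogen are counted, above 2,500 cm-1 the first reaction has seven modes in the reactant and six at the saddle point, the second four and four; in both the first count equals the number of bonds to hydrogen atoms. With one carbon-hydrogen bond of the methyl group given up and the four bonds to hydrogen of the carbamate kept, the modes above 2,500 cm-1 move the first reaction's barrier by -3.7 and the second's by -0.5 kcal/mol: the first reaction's part is the lower by 3.2 kcal/mol; all other modes together move the first's by -0.9 and the second's by -1.3 kcal/mol. As in 78 of 100 pairs of this kind, the reaction with a hydrogen among the atoms whose bonds form or break has the lower zero-point step. The modes above 2,500 cm-1 are the stretches of the bonds to hydrogen; in the first reaction the hydrogen whose bond breaks has no such stretch at the saddle point, and that stretch's zero-point energy comes off the barrier. Placed beside its own kind, -4.6 kcal/mol is the first reaction's zero-point step; the 624 reactions from one molecule, where a hydrogen goes from carbon to nitrogen, have a median of -3.9, with the first tenth at -4.9 and the last at -3.1 kcal/mol: it lies between the two tenths. Likewise for the four-atom exchange, the second reaction's zero-point step, -1.8 kcal/mol, lies between the first and the last tenth of the 2,894 reactions from one molecule with no hydrogen among the atoms whose bonds form or break, whose changing bonds close a ring of four: median -1.9, first and last tenth -3.3 and -0.8 kcal/mol.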